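The forecaster reasoned that the six-membered lactone ring would come apart in one pericyclic event, with carbon dioxide leaving and a conjugated diene left behind. The reactant is `O=[C:8]1[CH2:1][C:7](c2ccoc2)=[CH:2][CH2:5][O:9]1`. Its ring runs from the carbonyl carbon C8 through C1, C7, C2 and C5 to the ring oxygen O9, and a furyl group stands on C7. The products are `O=[C:8]=[O:9]` and `[CH2:5]=[CH:2][C:7](=[CH2:1])c1ccoc1`. Two bonds break, C1-C8 and C5-O9. In the same step C1-C7 rises to a double bond, C2-C5 rises to a double bond and O9-C8 rises to a double bond, and C7-C2 drops to a single bond.

The forecaster assumed that six electrons would move in a closed loop, with no diradical or zwitterion along the way. The next question would be how far each breaking bond had gone at the transition state. The forecaster judged C1-C8 to be the weaker and longer of the two, and it reasoned that its cleavage would gain allylic-type stabilization from the furyl-bearing C7. That bond should therefore be the more advanced at the transition state. C5-O9 should be the shorter bond in the reactant, and the forecaster mistakenly thought that it should keep partial double-bond character during formation of the departing fragment, though in the lactone that character belongs to O9-C8. The forecaster concluded that C5-O9 would lag. The forecaster pictured both bonds clearly stretched at that point, with the diene not yet planar. Such a structure would sit midway along the path, neither clearly early nor clearly late.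

The forecaster reasoned that carbon dioxide would be a very stable fragment to lose. The furyl group was thought to offer the transition state some real stabilization, since it would end up conjugated with the new diene. An extrusion of this kind should still need heating, and the forecaster inferred a barrier of matching height.

The calculation takes up the geometry of the saddle point, then its electronic reorganization, then the energy. The optimised saddle point has a single imaginary frequency of 418i cm-1. Start with C1-C8, for which the calculation has a C1-C8 distance of 1.52 Å at the reactant end of the path and a C1-C8 distance of 1.71 Å at the transition state. The forecast of 2.20 Å for C1-C8 came out 0.49 Å too long. Turning to C5-O9, the optimised structures carry a C5-O9 distance of 1.43 Å at the reactant end of the path and a C5-O9 distance of 2.25 Å at the transition state. The forecast of 2.00 Å for C5-O9 came out 0.25 Å too short. The motion across the saddle point involves both ring bonds: C1-C8 makes up 41% of the stretching of the two breaking bonds in the imaginary mode, and C5-O9 makes up 59% of the stretching of the two breaking bonds in the imaginary mode.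

The electronic picture comes next, and charges are IAO charges and bond orders are Wiberg bond orders in the IAO basis, at B3LYP-D3(BJ)/def2-SVP. Comparing the breaking bonds directly, the bond order of C5-O9 at the transition state, 0.25, is smaller than that of C1-C8, 0.68. Around the remainder of the ring the saddle point carries a C1-C7 bond order of 1.21 at the transition state, a C2-C5 bond order of 1.56 and a C7-C2 bond order of 1.33. The departing carbon dioxide unit has an O9-C8 bond order of 1.50. The charges at the two ends of the carbon-oxygen bond belong beside these orders. O9 carries -0.33 e on O9 at the reactant end of the path and -0.45 e on O9 at the transition state. C5 carries -0.04 e on C5 at the reactant end of the path and -0.11 e on C5 at the transition state. C1-C8 has covered 30% of the way to its product bond order, and C5-O9 has covered 73% of the way to its product bond order. The blind forecast that C1-C8 would lead and C5-O9 would lag does not hold. The two breaking bonds have made 51% of their change in bond order on average. The structure has a synchronicity of 0.58 at the transition state. The blind forecast that the transition state would be central holds: the transition state is central.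

The energetics remain, and what follows is electronic energy at ωB97M-V/def2-TZVP on geometries from B3LYP-D3(BJ)/def2-SVP in the gas phase wherever nothing else is named, with each barrier counted from the minimum at the reactant end of the path. The loss of carbon dioxide from this ring carries a reaction energy in electronic energy between the minima at the two ends of the path at ωB97M-V/def2-TZVP//B3LYP-D3(BJ)/def2-SVP in the gas phase that comes to 1.7 kcal/mol. How high is the climb to the saddle point? Keeping the structures of the saddle point and of the minima on both sides as B3LYP-D3(BJ)/def2-SVP gave them, the barrier in electronic energy above the minimum at the reactant end of the path in the gas phase is 37.2 kcal/mol at B3LYP-D3(BJ)/def2-SVP, 42.8 kcal/mol at M06-2X/6-311+G(d,p), 46.0 kcal/mol at M06-2X/6-31G(d), 39.9 kcal/mol at ωB97X-D/6-311+G(d,p) and 42.4 kcal/mol at ωB97M-V/def2-TZVP. The blind forecast of 33.0 kcal/mol for the barrier in electronic energy above the minimum at the reactant end of the path at ωB97M-V/def2-TZVP//B3LYP-D3(BJ)/def2-SVP in the gas phase came out 9.4 kcal/mol too low.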